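Let us put this one on the board and read it slowly. Here is the step as we draw it: `N#Cc1ccc([N:6]=[N+:2]=[N-:8])cc1.CO[C:1]#[C:7]C>>CO[c:1]1[n:8][n:2][n:6](-c2ccc(C#N)cc2)[c:7]1C`. We start on the azide. N6 carries the aryl ring, and the cyano group stands on the ring carbon opposite the one bonded to N6. N2 is the central nitrogen, with the formal plus charge. N8 is the terminal nitrogen, with the formal minus charge, and it is bonded to N2 alone. Now the alkyne. C1 and C7 are joined by the triple bond, and neither carries a hydrogen. C1 bears the methoxy group, bonded through its oxygen, and C7 bears a methyl group. Each reacting carbon therefore has one substituent, and the two substituents differ.

As drawn, from left to right, this step is a 1,3-dipolar cycloaddition of an azide to an alkyne.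

Two bonds form as drawn. N6-C7 joins the nitrogen bearing the aryl ring to the carbon bearing the methyl group. N8-C1 joins the terminal nitrogen to the carbon bearing the methoxy group. The product `CO[c:1]1[n:8][n:2][n:6](-c2ccc(C#N)cc2)[c:7]1C` holds a five-membered ring of three nitrogens and two carbons. In that drawing C1 keeps its methoxy group, C7 its methyl group and N6 its aryl ring, and N2 stands between N6 and N8.

We need our conventions on the board as well. For the numbers ahead, unless something else is named, barriers are counted from the complex of the two partners and given in electronic energy, in the gas phase, at B3LYP-D3(BJ)/def2-SVP. Likewise, bond orders are Wiberg bond orders in the IAO basis and charges are IAO charges. The path runs in one stage.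

Where on that path does the transition state lie? The transition state comes at 25% of the stretch of the path in which the bonds change. What do we find at N6 and C7, and at N8 and C1, in that region? Once 25% of the stretch of the path in which the bonds change lies behind, the electronic energy at B3LYP-D3(BJ)/def2-SVP in the gas phase has come to 23.4 kcal/mol above the complex of the two partners; N6-C7 measures 2.34 Å (bond order 0.22), N8-C1 measures 2.12 Å (0.31).

How high is the climb to the transition state? The calculation gives a barrier of 23.4 kcal/mol at B3LYP-D3(BJ)/def2-SVP in the gas phase, in electronic energy, above the complex of the two partners. Beside it stands a barrier of 28.5 kcal/mol at ωB97M-V/def2-TZVP//B3LYP-D3(BJ)/def2-SVP in the gas phase, in electronic energy, above the complex of the two partners.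

How far have the two forming bonds come at the transition state? At the transition state the two forming bonds stand, on average, at 21% of their change in bond order; under 40% counts as early and over 60% as late, so it is early; the per cent of the stretch measures something else, the place on the way.

We keep our eyes on N6-C7 and N8-C1 for one point on the other side of the saddle. Once 76% of the stretch of the path in which the bonds change lies behind, the electronic energy at B3LYP-D3(BJ)/def2-SVP in the gas phase has come to 21.3 kcal/mol below the complex of the two partners; N6-C7 measures 1.81 Å (bond order 0.85), N8-C1 measures 1.44 Å (1.10). The path goes on beyond the point at 76% of that stretch: the energy there is still 48.5 kcal/mol above the minimum at the product end of the path. For the step as a whole, we write down a reaction energy of -69.8 kcal/mol at B3LYP-D3(BJ)/def2-SVP in the gas phase, in electronic energy, between the minima at the two ends of the path.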